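`C[C:6](=[O:7])[N:4](C)[SiH3:2]`

What happens to the shift of a silyl group from nitrogen to oxygen when the hydrogen on C6 is swapped for a methyl group?

Let us start with the drawings, which already tell us a good deal. The methyl member is drawn as `C[C:6](=[O:7])[N:4](C)[SiH3:2]>>C/[C:6]([O:7][SiH3:2])=[N:4]\C`, and the hydrogen member as `C[N:4]([SiH3:2])[CH:6]=[O:7]>>C/[N:4]=[CH:6]/[O:7][SiH3:2]`. In both, the silyl group starts on N4, which also carries a methyl group. N4 is joined to C6, and C6 is double-bonded to O7. Si2-O7 forms and Si2-N4 breaks. As drawn, N4-C6 rises to a double bond and C6-O7 drops to a single bond. The group that varies stands on C6, the carbon between N4 and O7. That places it next to both atoms that trade the silicon, and it has no bond to Si2 itself.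

Before any number, think of a forecaster who had the structures alone. The forecaster reasoned that a methyl group on C6 would raise the electron density on O7. It reasoned that O7 would then be a better nucleophile toward silicon. The forecaster thought that C6 would be less electron-poor and that the developing carbon-nitrogen double bond would be well supported. The hydrogen member would lack this donation, and its oxygen would be a poorer donor. The forecaster expected the methyl member to have the lower barrier; it guessed a definite figure for the gap as well.

Unless something else is named, an energy here is an electronic energy at ωB97M-V/def2-TZVP on geometries from B3LYP-D3(BJ)/def2-SVP in the gas phase, and a barrier is counted from the reactant at its lowest located minimum. The blind forecast that the methyl member would have the lower barrier holds: the barrier in electronic energy above the reactant at its lowest located minimum at ωB97M-V/def2-TZVP//B3LYP-D3(BJ)/def2-SVP in the gas phase for the methyl member, 11.5 kcal/mol, is lower than that for the hydrogen member, 13.9 kcal/mol. On the size of the difference, the blind forecast of 1.5 kcal/mol for the gap by which the methyl member would lie below the other, both barriers taken in electronic energy above the reactant at its lowest located minimum at ωB97M-V/def2-TZVP//B3LYP-D3(BJ)/def2-SVP in the gas phase, came out 0.9 kcal/mol too small, which counts as a hit. Stated from one member to the other, the barrier in electronic energy above the reactant at its lowest located minimum at ωB97M-V/def2-TZVP//B3LYP-D3(BJ)/def2-SVP in the gas phase of the methyl member lies 2.4 kcal/mol below that of the hydrogen member.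

Now we turn to the transition state of each member, and you can hold the two side by side as we go. By bond order is meant the Wiberg bond order in the IAO basis, by charge the IAO charge, at B3LYP-D3(BJ)/def2-SVP. Ask about Si2-O7, the new bond, and then about Si2-N4, the bond that is lost. Then come the charges on Si2, N4 and O7. The two members are about the same in the share of its change in bond order that Si2-O7 has made, the share of its change in bond order that Si2-N4 has made, the charge on Si2, the charge on N4 and the charge on O7, all at the transition state.

And where on the path does the saddle point sit? The transition state is central in both members.

How do the two ends of the step compare in each member? The reaction energy in electronic energy between the separate, relaxed molecules of the two sides at ωB97M-V/def2-TZVP//B3LYP-D3(BJ)/def2-SVP in the gas phase for the hydrogen member, 2.6 kcal/mol, is lower than that for the methyl member, 3.8 kcal/mol.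

Last come the two barriers on the level of the geometries themselves: the barrier in electronic energy above the reactant at its lowest located minimum at B3LYP-D3(BJ)/def2-SVP in the gas phase for the hydrogen member, 16.5 kcal/mol, is higher than that for the methyl member, 13.7 kcal/mol.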